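`O[CH2:5]O.[H]/[N:4]=[CH:2]/[N:8]=[C:9]=C`

C5 carries two hydroxyl groups and two hydrogens, one of which is named H5. In the second molecule C9 stands in the middle of a cumulated chain, doubly bonded to a terminal methylene carbon on one side and to N8 on the other. N8 is singly bonded to C2, a carbon with one hydrogen, and C2 is doubly bonded to N4, which bears one hydrogen. The step as drawn is `O[CH2:5]O.[H]/[N:4]=[CH:2]/[N:8]=[C:9]=C>>C=[C:9](/[N:8]=[CH:2]\[NH2:4])[CH:5](O)O`. Reading the two sides against each other, C5-C9 forms, N4-H5 forms and C5-H5 breaks. N4-C2 drops to a single bond, C2-N8 rises to a double bond and C9-N8 drops to a single bond. The terminal methylene carbon stays doubly bonded to C9, and N4 bears two hydrogens on the right-hand side. H5, C5, C9, N8, C2 and N4 are the six atoms of the ring that the reacting atoms form at the transition state.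

From these structures one would expect a group transfer of the ene type. The forecaster pictured a single transition state and no intermediate on the path. The forecaster reasoned that the two oxygens on C5 would lower the cost of loosening the carbon-hydrogen bond. It expected the cumulated carbon C9 to be a strong acceptor. Against that, the forecaster argued that the new carbon-carbon bond would be the only stabilising gain during the transfer, which is mistaken, since N4-H5 forms as well. The forecaster judged the height of the barrier from these opposing items. On the sequence, the forecaster reasoned that C5-H5 would have to stretch appreciably before H5 could reach N4. It expected the breaking of C5-H5 to run ahead of the completion of N4-H5. The forecaster concluded that a step forming a stable conjugated product while still stretching C5-H5 would have a central transition state.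

The path can now be followed from the reactant end. Unless something else is named, an energy here is an electronic energy at B3LYP-D3(BJ)/def2-SVP in the gas phase, and a barrier is counted from the complex of the two partners. The bond orders are of Wiberg's kind, in the IAO basis. The three distances to look at are those of the bonds that form and break at C5 and N4. At 2% of the stretch of the path in which the bonds change the electronic energy at B3LYP-D3(BJ)/def2-SVP in the gas phase is 18.5 kcal/mol above the complex of the two partners, with C5-C9 at 2.62 Å (bond order 0.03), N4-H5 at 1.87 Å (0.05), C5-H5 at 1.10 Å (0.84).

The next place of interest on the way is the saddle point. Where does it lie? The transition state lies at 33% of the stretch of the path in which the bonds change. On its position, the blind forecast that the transition state would be central holds: judged by how far the bond changes have come, the transition state is central. How high does it stand? The calculation gives a barrier in electronic energy above the complex of the two partners at B3LYP-D3(BJ)/def2-SVP in the gas phase that comes to 43.8 kcal/mol. Beside it stands a barrier in electronic energy above the complex of the two partners at ωB97M-V/def2-TZVP//B3LYP-D3(BJ)/def2-SVP in the gas phase that comes to 49.4 kcal/mol. Concerning the height, the blind forecast of 32.0 kcal/mol for the barrier in electronic energy above the complex of the two partners at B3LYP-D3(BJ)/def2-SVP in the gas phase was 11.8 kcal/mol too low.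

Do the three bonds change together or one after the other? At the transition state, N4-H5 is further along than C5-C9, and at the transition state, C5-C9 is less advanced than C5-H5. The same question can be put to the stretch as a whole. C5-H5 is half changed at 30% of the stretch of the path in which the bonds change, N4-H5 is half changed at 32% of that stretch, and C5-C9 is half changed at 47% of that stretch. The blind forecast that C5-H5 would change before N4-H5 along the path stays open: the calculation does not settle it. As for the stages of the path, the forecast that the path would run in one stage holds: the path has a single stage.

Past the saddle point, the same three distances deserve a second look. At 76% of the stretch of the path in which the bonds change the electronic energy at B3LYP-D3(BJ)/def2-SVP in the gas phase is 17.4 kcal/mol above the complex of the two partners, with C5-C9 at 2.09 Å (bond order 0.70), N4-H5 at 1.01 Å (0.85), C5-H5 at 2.02 Å (0.03). At 76% of that stretch the path is not yet at its end: the energy there lies 48.8 kcal/mol above the minimum at the product end of the path. The step carries a -31.4 kcal/mol reaction energy in electronic energy between the minima at the two ends of the path at B3LYP-D3(BJ)/def2-SVP in the gas phase.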